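Exam question: which bonds change in the step `[CH2:8]=[S+:7][O-:9].c1coc(C[C:2]#[CH:6])n1>>c1coc(C[C:2]2=[CH:6][O:9][S:7][CH2:8]2)n1`, where does its transition state lie, and how high is its barrier?

C2 carries a methylene group that links it to an oxazole ring at the ring carbon between oxygen and nitrogen, and C6 is the terminal alkyne carbon, with only a hydrogen on it. Partner A is `[CH2:8]=[S+:7][O-:9]`, which bears S7, C8 and O9, and partner B is `[CH:6]#[C:2]Cc1ncco1`, which bears C2 and C6. In partner A, S7 stands in the middle, with the methylene end C8 on one side and the oxygen end O9 on the other; the drawing puts a formal plus on S7 and a formal minus on O9.

As drawn, from left to right, this step is a 1,3-dipolar cycloaddition of a sulfine (a thiocarbonyl oxide) to an alkyne.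

Two bonds form, C8-C2 and O9-C6. The substituted alkyne carbon thus meets the methylene end, and the terminal alkyne carbon meets the oxygen end. The new five-membered ring holds C2, C6, O9, S7 and C8. C8-S7 drops to a single bond, and C2-C6 drops to a double bond. S7-O9 is drawn as a single bond on both sides.

How long are the forming bonds at the transition state? The optimised structure shows 2.20 Å for C8-C2 and 2.18 Å for O9-C6 at the transition state. The finished ring has C8-C2 at 1.51 Å at the product end of the path and O9-C6 at 1.35 Å.

How far has each bond come on its way? Here charges are IAO charges and bond orders are Wiberg bond orders in the IAO basis, at B3LYP-D3(BJ)/def2-SVP. The saddle point carries a bond order of 0.36 for C8-C2 at the transition state and a bond order of 0.31 for O9-C6. C8-C2 stands at 35% of its change in bond order, and O9-C6 stands at 27% of its change in bond order. On average the two forming bonds stand at 31% of their change in bond order, and this is an early transition state.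

What is the state of the three bonds of the old framework at this point? The same structure has a bond order of 1.38 for C8-S7 at the transition state, a bond order of 2.49 for C2-C6 and a bond order of 1.17 for S7-O9.

Does the path pass through an intermediate, or do all these changes belong to a single event? Along the path the bonds change in one stage.

Which partner gives electrons as the new bonds take shape? The frontier orbitals of the two molecules come in here: the gap from the HOMO of partner B to the LUMO of partner A at B3LYP-D3(BJ)/def2-SVP, 4.6 eV, is smaller than the gap from the HOMO of partner A to the LUMO of partner B at B3LYP-D3(BJ)/def2-SVP, 6.9 eV. At the saddle point, partner B has given up 0.04 e of charge at the transition state, and partner A has taken up 0.04 e of charge at the transition state.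

What remains is the energy of the step, both the climb and its end point. For these values, the level is ωB97M-V/def2-TZVP//B3LYP-D3(BJ)/def2-SVP in the gas phase, the energies are given in electronic energy and a barrier is counted from the separated molecules, unless something else is named. The calculation gives a barrier of 22.1 kcal/mol at ωB97M-V/def2-TZVP//B3LYP-D3(BJ)/def2-SVP in the gas phase, in electronic energy, above the separated molecules. For the whole step from the two molecules to the ring, it gives a -53.2 kcal/mol reaction energy at ωB97M-V/def2-TZVP//B3LYP-D3(BJ)/def2-SVP in the gas phase, in electronic energy, between the separate, relaxed molecules of the two sides.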